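How far is the barrier of this step corrected, and in which direction?

Start with the groups on the reacting atoms, as drawn in `[H]/N=[C:8](/[NH2:2])[C@H:1](C)[C:6]#C>>C[CH:1]=[C:8]=N.C#[C:6][NH2:2]`: C8 carries the amino nitrogen N2 and an imine nitrogen with its one hydrogen, and its neighbour C1 carries a hydrogen, a methyl group and an ethynyl group, attached through C6. The class of this step gathers steps that start from one molecule, drawn from two public data sets and recomputed at one level, in each of which, as here, a carbon-nitrogen bond forms, a carbon-carbon bond breaks, a carbon-nitrogen bond breaks and a carbon-carbon single bond becomes a double bond. Of a structure only the changing bonds, and which of them have an atom in common, decide on membership; 10 non-hydrogen atoms is the largest member's size.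

The reactant is a single open-chain amidine, and C1 is a stereocentre as drawn. The atoms N2, C8, C1 and C6 are linked in a chain of three bonds, with N2 and C6 as its unbonded ends. The C8-N2 bond breaks, which takes the amino group off the amidine carbon. The C1-C6 bond breaks, which takes the ethynyl group off C1. The N2-C6 bond forms between the two ends of the chain, and C1-C8 rises to a double bond. At the saddle point the four reacting atoms form a ring. One product is a ketenimine, in which C8 bears a new double bond to C1 beside its double bond to the imine nitrogen. The other is an ynamine, in which the amino nitrogen N2 is now bonded to the alkyne carbon C6.

In this class one molecule passes through the saddle point; its barriers here are measured from the minimum at the reactant end of the path, at B3LYP-D3(BJ)/def2-SVP, on that level's own geometries and harmonic frequencies, the gas ideal at 1 atm, 298.15 K. To reach a free energy of activation the electronic barrier is corrected for zero-point energy, for thermal enthalpy and, through minus the temperature times its change, for entropy. This step's barrier: 91.2 kcal/mol in electronic energy, 89.6 kcal/mol in free energy; the correction is -1.6 kcal/mol. Counted over 387 of the class's steps, the correction has a median of -1.9 kcal/mol; the middle four fifths reach from -3.4 kcal/mol to -0.8 kcal/mol; the step told here lies inside that range. To estimate a further step of this class, take 1.9 kcal/mol off its electronic barrier and expect to be within 1.5 kcal/mol, as for at least four in five counted steps. The rule's answer for this step is 89.3 kcal/mol, the calculated barrier 89.6 kcal/mol; they part by 0.3 kcal/mol: inside the margin.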